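The reactant `COC[C@]1(C(=O)OC)C[C@:1]2(C)[N:8]=[N:7][C@H:6]1[N:5]=[N:9]2` is a bicycle with two bridgehead carbons, C1 and C6. C1 carries a methyl group and C6 a single hydrogen. The methoxymethyl group and the methyl ester group share a quaternary carbon bonded directly to C6. That quaternary carbon is also bonded to a methylene group, and the methylene group is bonded to C1, which completes a bridge of two carbons. The two other bridges consist of nitrogen atoms. One runs from C1 through N8 and N7 to C6, with a double bond between N7 and N8. The other runs from C1 through N9 and N5 to C6, with a double bond between N9 and N5. Each pair of bridges closes a six-membered ring.

The step as drawn is `COC[C@]1(C(=O)OC)C[C@:1]2(C)[N:8]=[N:7][C@H:6]1[N:5]=[N:9]2>>COC[C@]1(C(=O)OC)C[C:1](C)=[N:8][N:7]=[CH:6]1.[N:5]#[N:9]`. One nitrogen bridge leaves as a whole. C1-N9 and N5-C6 break, and N9-N5 becomes the triple bond of molecular nitrogen, `N#N`. The other nitrogen bridge stays in the molecule. C1-N8 rises to a double bond, C6-N7 rises to a double bond, and N7-N8 drops to a single bond. No carbon-carbon bond changes anywhere in the skeleton. What remains is `COC[C@@]1(C(=O)OC)[CH:6]=[N:7][N:8]=[C:1](C)C1`, with one six-membered ring made of C1, N8, N7, C6 and the two carbons of the former carbon bridge. C1 keeps its methyl group and C6 its hydrogen, and the quaternary carbon keeps both of its substituents. C1 and C6 are stereocentres in the reactant and cease to be stereocentres in the product, whereas the quaternary carbon remains one.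

The question for this step is the height of its saddle point. Energies are electronic, at B3LYP-D3(BJ)/def2-SVP; the barrier is counted from the minimum at the reactant end of the path; each number in a solvent rests on single points at the gas-phase geometries and is set against the gas phase; 0.5 kcal/mol or less counts as about the same. The calculation finds for this step a barrier of 8.8 kcal/mol in the gas phase. With the conductor-like model, acetonitrile raises the barrier by 0.1 kcal/mol; toluene raises it by 0.1 kcal/mol: both count as about the same as in the gas phase. With SMD, acetonitrile raises the barrier by 0.3 kcal/mol; toluene raises it by 0.1 kcal/mol: both count as about the same as in the gas phase. For each solvent the two continuum models, the conductor-like one and SMD, give barriers within 0.5 kcal/mol of each other. The charges are IAO charges. The labelled atoms as drawn are the bridgehead carbons C1 and C6 and the nitrogens N5, N7, N8 and N9; at them C1-N9 and N5-C6 break, C1-N8 and C6-N7 rise to double bonds, N7-N8 drops to a single bond and N9-N5 becomes a triple bond. The labelled atoms bear about as much charge, whatever its sign, at the transition state as at the reactant end of the path. In every 100 steps computed alike whose labelled atoms bear about as much charge, signs aside, at the transition state, acetonitrile in the conductor-like model lowers the barrier in 47, raises it in 18 and leaves it about the same in 35: this step belongs to the 35 with about the same barrier; in SMD acetonitrile leaves this step's barrier about the same.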